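The question: in the ring closure `C/[C:5](=[N:1]\C1CC1)[N-:7][N+:6]#[C:3]C1CC1>>C[c:5]1[n:1](C2CC2)[c:3](C2CC2)[n:6][n:7]1`, what happens to the barrier and to the transition state when the cyclopropyl group on C3 is exchanged for a 4-nitrophenyl group, as in `C/C(=N\C1CC1)[N-][N+]#Cc1ccc([N+](=O)[O-])cc1`?

One bond has to be made, C3-N1, and none has to be broken outright. In the reactant C3 is triply bonded to N6, which bears the positive charge and is joined to N7, which bears the negative charge. N7 is joined to C5, and C5 is doubly bonded to N1. The open chain therefore runs from C3 through N6, N7 and C5 to N1, and the new bond joins its two ends. The product `C[c:5]1[n:7][n:6][c:3](C2CC2)[n:1]1C1CC1` carries a five-membered ring, and the drawn triple bond C3-N6, the drawn single bond N7-C5 and the drawn double bond C5-N1 end up inside it.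

The varied group stands directly on C3, an atom that receives the new bond itself. The rest of the two reactants is identical, with a methyl group on C5 and a cyclopropyl group on N1. Three things are open. How high is the barrier in each member? How far has C3-N1 come at each transition state? Where does each step end?

The barrier comes first. Unless something else is named, an energy here is an electronic energy at ωB97M-V/def2-TZVP on geometries from B3LYP-D3(BJ)/def2-SVP in the gas phase and a barrier is counted from the reactant at its lowest located minimum. For this pair of reactants, from the cyclopropyl member to the 4-nitrophenyl member the barrier in electronic energy above the reactant at its lowest located minimum at ωB97M-V/def2-TZVP//B3LYP-D3(BJ)/def2-SVP in the gas phase goes up by 1.3 kcal/mol, from 2.8 kcal/mol to 4.1 kcal/mol.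

The next place to look is each transition state, beginning with C3-N1, the bond whose carbon end bears the varied group. Bond orders are Wiberg bond orders in the IAO basis, at B3LYP-D3(BJ)/def2-SVP. How much of its change in bond order has this bond made by then? In the calculation, the share of its change in bond order that C3-N1 has made at the transition state of the cyclopropyl member, 11%, and that at the transition state of the 4-nitrophenyl member, 14%, are about the same. As for where each transition state lies on the path, the transition state is early in both members.

Then comes the other end of the path, the closed ring in each member. For the step as a whole, the reaction energy in electronic energy between the reactant and the product, each at its lowest located minimum at ωB97M-V/def2-TZVP//B3LYP-D3(BJ)/def2-SVP in the gas phase for the cyclopropyl member, -63.2 kcal/mol, and that for the 4-nitrophenyl member, -63.5 kcal/mol, are about the same.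

The barriers can be set side by side once more, and the barrier in electronic energy above the reactant at its lowest located minimum at B3LYP-D3(BJ)/def2-SVP in the gas phase for the cyclopropyl member, 4.5 kcal/mol, and that for the 4-nitrophenyl member, 4.9 kcal/mol, are about the same.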